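The acetoxy member: `CC(=O)O[C@:3]1(C)[CH2:1][CH:7]=[N:2]1>>CC(=O)O/[C:3](C)=[N:2]/[CH:7]=[CH2:1]`. The trimethylsilyl member: `C[Si](C)(C)[C@@:3]1(C)[CH2:1][CH:7]=[N:2]1>>C[Si](C)(C)/[C:3](C)=[N:2]/[CH:7]=[CH2:1]`. Read from left to right, both reactions drawn here are of one class: each is a four-electron ring opening of a 1-azetine.

The acetoxy member and the trimethylsilyl member start from the same ring: four-membered, made of three carbons and one nitrogen, with one carbon-nitrogen double bond inside it. Going round the ring, C3 is joined to N2 and to C1, C1 is a methylene, and C7 carries one hydrogen and is double-bonded to N2. In both reactions C1-C3 breaks and the ring opens. C1-C7 rises to a double bond, N2-C3 rises to a double bond, and C7-N2 drops to a single bond. C3 carries a methyl group in both. The one change is the other group on C3, the atom that loses its bond to C1: the acetoxy member has an acetoxy group there, bound through oxygen, and the trimethylsilyl member has a trimethylsilyl group, bound through silicon. Each product is an open chain: C7 and C1 form a vinyl group on N2, and C3, double-bonded to N2, keeps its methyl group and its acetoxy or trimethylsilyl group.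

Electronic energy and the gas phase apply to every barrier here; at 1.0 kcal/mol or less a gap counts as too close to call; either member's barrier starts from the reactant at its lowest located minimum; the geometries come from B3LYP-D3(BJ)/def2-SVP for both levels. The acetoxy member comes to a barrier of 28.8 kcal/mol at B3LYP-D3(BJ)/def2-SVP, the trimethylsilyl member to one of 36.8 kcal/mol; between the two lies a gap of 8.0 kcal/mol, the acetoxy member being the lower. At B3LYP-D3(BJ)/def2-TZVP the calculation gives 28.5 kcal/mol for the acetoxy member and 35.3 kcal/mol for the trimethylsilyl member: the acetoxy member has the lower barrier, by 6.8 kcal/mol. Set against B3LYP-D3(BJ)/def2-SVP, B3LYP-D3(BJ)/def2-TZVP moves the acetoxy member's barrier by -0.3 kcal/mol and the trimethylsilyl member's by -1.5 kcal/mol; the trimethylsilyl member's barrier less the acetoxy member's makes a gap of +8.0 kcal/mol before the change and of +6.8 kcal/mol after, a move of 1.2 kcal/mol. With 399 pairs of 336 reactions of this class counted, 1.3 kcal/mol is the median size of a barrier's move and 0.3 kcal/mol that of a gap's; eight of ten gaps move by 1.0 kcal/mol or less; 266 of the pairs have a gap that is called at B3LYP-D3(BJ)/def2-SVP: at B3LYP-D3(BJ)/def2-TZVP the order is kept in 243 of these, turned round in none and too close to call in 23; this pair is one of those counted. Turning to a further pair of the class, the gap at B3LYP-D3(BJ)/def2-SVP stands for the gap at B3LYP-D3(BJ)/def2-TZVP, give or take 1.0 kcal/mol in eight cases of ten; a barrier by itself moves by 1.3 kcal/mol in the median, at least twice as far as a gap (0.3 kcal/mol); these numbers leave aside how near either level comes to the truth. The gap of this pair moves by 1.2 kcal/mol, which lies beyond the 1.0 kcal/mol that covers eight cases of ten; the order of the two holds, with the acetoxy member the lower at B3LYP-D3(BJ)/def2-SVP as at B3LYP-D3(BJ)/def2-TZVP.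

How often such an estimate holds was counted on some computed cases of the class; for further cases it may hold less often.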